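Look first at the groups on the reacting atoms in `C[N+:4](=[CH2:1])[N-:2]C(=O)C(F)(F)F.CC(=O)[C:9](C)=[CH2:6]>>CC(=O)[C@@:9]1(C)[N:2](C(=O)C(F)(F)F)[N:4](C)[CH2:1][CH2:6]1`. N2 carries the trifluoroacetyl group and is bonded to N4, which bears a methyl group. C1 is a methylene end, double-bonded to N4. On the other partner, C6 is a methylene end, and C9 carries a methyl group and the acetyl group.

The step drawn here, read from left to right, is a 1,3-dipolar cycloaddition of an azomethine imine to an alkene.

Which bonds change? C1-C6 and N2-C9 form, while C1-N4 and C6-C9 each drop to a single bond. The product holds a five-membered ring.

How high should the barrier be? The forecaster reasoned that the acyl group on N2 would make the dipole less reactive. It thought that the methyl and acetyl groups on C9 would make bond formation there harder. The forecaster judged the enone a good partner for the carbon end of the dipole.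

And the reaction energy? The forecaster reasoned that trading two pi bonds for two new single bonds would release energy. It thought that losing the dipole's charge separation would add to that gain. It expected the new ring and the quaternary centre at C9 to take some of the gain back.

So what does the calculation give? The level is ωB97M-V/def2-TZVP//B3LYP-D3(BJ)/def2-SVP in the gas phase and the energies are given in electronic energy, unless something else is named; a barrier is counted from the separated molecules. The transition state in question is exo, with the carbonyl of the acetyl group on C9 turned s-cis to the reacting C6-C9 double bond. The climb comes to a 12.7 kcal/mol barrier in electronic energy above the separated molecules at ωB97M-V/def2-TZVP//B3LYP-D3(BJ)/def2-SVP in the gas phase. The blind forecast of 22.0 kcal/mol for the barrier in electronic energy above the separated molecules at ωB97M-V/def2-TZVP//B3LYP-D3(BJ)/def2-SVP in the gas phase was 9.3 kcal/mol too high.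

Now walk through the kinds of energy. Next in line stands a 14.0 kcal/mol barrier in electronic energy with zero-point energy above the separated molecules at ωB97M-V/def2-TZVP//B3LYP-D3(BJ)/def2-SVP in the gas phase. What is the enthalpy of activation? It is the heat content of the transition state minus that of the starting molecules, with the vibrational and thermal terms included. Here you arrive at a 13.4 kcal/mol barrier in enthalpy above the separated molecules at ωB97M-V/def2-TZVP//B3LYP-D3(BJ)/def2-SVP in the gas phase. The step to free energy brings a 28.8 kcal/mol barrier in free energy (harmonic, 1 atm) above the separated molecules at ωB97M-V/def2-TZVP//B3LYP-D3(BJ)/def2-SVP in the gas phase. Treating the low modes differently brings a 28.8 kcal/mol barrier in free energy (low modes after Grimme, 1 atm) above the separated molecules at ωB97M-V/def2-TZVP//B3LYP-D3(BJ)/def2-SVP in the gas phase. Changing the standard state brings a 26.9 kcal/mol barrier in free energy (harmonic, 1 M) above the separated molecules at ωB97M-V/def2-TZVP//B3LYP-D3(BJ)/def2-SVP in the gas phase. Both changes at once bring a 26.9 kcal/mol barrier in free energy (low modes after Grimme, 1 M) above the separated molecules at ωB97M-V/def2-TZVP//B3LYP-D3(BJ)/def2-SVP in the gas phase.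

Where does the count begin? Until now you have started from the separated molecules. Now move the start to the minimum at the reactant end of the path. There the climb is a 9.2 kcal/mol barrier in electronic energy above the complex of the two partners at ωB97M-V/def2-TZVP//B3LYP-D3(BJ)/def2-SVP in the gas phase. The free-energy figure from that start is a 12.1 kcal/mol barrier in free energy (harmonic, 1 atm) above the complex of the two partners at ωB97M-V/def2-TZVP//B3LYP-D3(BJ)/def2-SVP in the gas phase.

Where does the step lead? The step shows a reaction energy of -43.5 kcal/mol in electronic energy between the separate, relaxed molecules of the two sides at ωB97M-V/def2-TZVP//B3LYP-D3(BJ)/def2-SVP in the gas phase. The blind forecast of -30.0 kcal/mol for the reaction energy in electronic energy between the separate, relaxed molecules of the two sides at ωB97M-V/def2-TZVP//B3LYP-D3(BJ)/def2-SVP in the gas phase was 13.5 kcal/mol too high. The path shows a reaction energy of -48.1 kcal/mol in electronic energy between the minima at the two ends of the path at ωB97M-V/def2-TZVP//B3LYP-D3(BJ)/def2-SVP in the gas phase. The same path has a reaction energy of -43.1 kcal/mol in electronic energy between the minima at the two ends of the path at B3LYP-D3(BJ)/def2-SVP in the gas phase.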